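`CC(=O)[C:9]#[N+:3][O-:2].C[Se][CH:7]=[CH2:4]`

Which bonds have to be made and broken, C9-C4 and O2-C7 among them, in `CC(=O)[C:9]#[N+:3][O-:2].C[Se][CH:7]=[CH2:4]>>C[Se][C@H:7]1[O:2][N:3]=[C:9](C(C)=O)[CH2:4]1`? As drawn, from left to right, this step is a 1,3-dipolar cycloaddition of a nitrile oxide to an alkene.

What are the two molecules? One is the nitrile oxide, built on a chain of three atoms, C9, N3 and O2. C9 is triple-bonded to N3, N3 carries a positive formal charge, and O2, singly bonded to N3, carries a negative one. Outside that chain, C9 bears an acetyl group, attached through its carbonyl carbon. The other molecule is methyl vinyl selenide. Its C7 and C4 are joined by a double bond; C4 is a terminal methylene carbon, and C7 bears one hydrogen and a selenium atom that carries a methyl group.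

Which atom meets which? The carbon end of the chain, C9, meets the methylene carbon C4, and the oxygen end, O2, meets C7, the carbon that bears selenium. Two bonds form, C9-C4 and O2-C7. No bond breaks outright: C4-C7 drops to a single bond, and the triple bond C9-N3 becomes a double bond. At the saddle point the reacting atoms form a ring of five atoms.

What is new in the product? A ring of O2, N3, C9, C4 and C7 has closed, and the formal charges are gone. C9 now bears the acetyl group, C4 and a ring double bond to N3. C4 is a ring methylene carbon. C7 bears O2, C4, hydrogen and the methylselanyl group, and it is a stereocentre, drawn with one configuration.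

Gas phase, electronic energies, barriers from the separated molecules; the geometries come from B3LYP-D3(BJ)/def2-SVP. This step's barrier reads 9.2 kcal/mol at B3LYP/def2-SVP and 3.1 kcal/mol at B3LYP-D3(BJ)/def2-SVP, a move by -6.1 kcal/mol. For that change the class's median is -7.7 kcal/mol over 1,453 steps computed alike; eight of ten lie between -9.1 kcal/mol and -6.3 kcal/mol; this step lies over the upper end of that span. A next step of this class computed alike: its barrier at B3LYP/def2-SVP plus the class's median, give or take 1.4 kcal/mol, is what to expect at B3LYP-D3(BJ)/def2-SVP: it held in eight of ten or more of these steps. On this step itself 9.2 kcal/mol with the median added gives 1.5 kcal/mol, 1.6 kcal/mol from the 3.1 kcal/mol at B3LYP-D3(BJ)/def2-SVP: outside that allowance.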